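In `[CH:1]#[N+:7][CH2-:2].C[C:6](C1CC1)=[CH2:9]>>C[C@@:6]1(C2CC2)[CH2:2][N:7]=[CH:1][CH2:9]1`, the alkene carries a methyl group and a cyclopropyl group on C6, while C9 is an unsubstituted methylene end. As drawn, from left to right, this step is a 1,3-dipolar cycloaddition of a nitrile ylide to an alkene. In the ylide `[CH:1]#[N+:7][CH2-:2]`, C1 carries one hydrogen and is joined to N7 by a triple bond; N7 bears the formal positive charge, and C2, a methylene end bonded to N7, bears the formal negative charge. Two bonds form: C1-C9 joins the hydrogen-bearing end of the ylide to the methylene end of the alkene, and C2-C6 joins the methylene end of the ylide to the substituted alkene carbon. C9-C6 drops to a single bond, and the carbon-nitrogen triple bond of the ylide appears as a double bond in the product. That product, `C[C@:6]1(C2CC2)[CH2:9][CH:1]=[N:7][CH2:2]1`, is a neutral five-membered ring containing one nitrogen, and C6 is drawn in it as a stereocentre of one configuration. A solvent model enters by single points alone, on the geometries optimised in the gas phase; every barrier here is an electronic energy at B3LYP-D3(BJ)/def2-SVP; the zero of every barrier is the separated molecules. For this step the calculation gives a barrier of 7.6 kcal/mol in the gas phase and of 10.0 kcal/mol in a conductor-like polarizable continuum model of acetonitrile, and the shift is +2.4 kcal/mol. Taking the 166 counted steps of the class together, the shifts centre on a median of +1.8 kcal/mol, with eight of ten inside +0.8 kcal/mol to +2.7 kcal/mol; this step is one of the counted; it lies within that span. Where a further step of this class comes in, the class's rule gives that step's barrier in the conductor-like model of acetonitrile as the one in the gas phase plus 1.8 kcal/mol, the margin being 1.0 kcal/mol, the farthest that the span runs from its median; that margin is on the change of medium alone; the margin of this class is larger than half of its median shift (1.0 kcal/mol against 1.8 kcal/mol): in eight of ten counted steps the barrier shifts the same way, by +0.8 kcal/mol at one end and +2.7 kcal/mol at the other. With this step's own numbers the rule reads 7.6 kcal/mol plus 1.8 kcal/mol, or 9.4 kcal/mol; computed in the conductor-like model of acetonitrile, the barrier is 10.0 kcal/mol, a distance of 0.6 kcal/mol, inside the margin; the barrier in the gas phase, left as it is, lies 2.4 kcal/mol from the value computed in the conductor-like model of acetonitrile.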